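The question is how high the barrier of this step is, and how the quoted number depends on its starting point and on the level of theory.

In `O=[N+]([O-])c1cccc([N:6]=[N+:5]=[N-:1])c1.N#C[C:7](C#N)=[CH2:3]>>N#C[C:7]1(C#N)[N:6](c2cccc([N+](=O)[O-])c2)[N:5]=[N:1][CH2:3]1`, N6 carries a benzene ring with a nitro group in the meta position, and N1 is the end atom of the azide; C7 carries two cyano groups, and C3 is the methylene end of the alkene. As drawn, from left to right, this step is a 1,3-dipolar cycloaddition of an azide to an alkene. Two bonds form, N6-C7 and N1-C3, while C7-C3 and N6-N5 each drop to a single bond. The product holds a ring of five atoms: C7, N6, N5, N1 and C3.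

The forecaster reasoned that the two cyano groups would leave the alkene strongly electron-poor. It reasoned that the nitro group would work against the azide as a donor. The forecaster thought that the low-lying acceptor orbital of the alkene should make up for this. The forecaster concluded that this addition should be fairly easy. The forecaster reasoned that trading two pi bonds for two new single bonds should be strongly downhill. It expected the lost conjugation of the cyano groups and the quaternary carbon at C7 to trim that gain.

Now for the calculation. Unless the sentence names something else, read every energy as electronic energy at ωB97M-V/def2-TZVP on geometries from B3LYP-D3(BJ)/def2-SVP in the gas phase and every barrier as measured from the separated molecules. For this step the calculation finds a barrier of 18.7 kcal/mol in electronic energy above the separated molecules at ωB97M-V/def2-TZVP//B3LYP-D3(BJ)/def2-SVP in the gas phase. The blind forecast of 15.0 kcal/mol for the barrier in electronic energy above the separated molecules at ωB97M-V/def2-TZVP//B3LYP-D3(BJ)/def2-SVP in the gas phase turned out 3.7 kcal/mol too low.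

Another zero is the complex of the two partners. From that zero the computed climb is a barrier of 24.1 kcal/mol in electronic energy above the complex of the two partners at ωB97M-V/def2-TZVP//B3LYP-D3(BJ)/def2-SVP in the gas phase. Counted from the complex of the two partners the barrier in electronic energy at B3LYP-D3(BJ)/def2-SVP in the gas phase is 7.3 kcal/mol higher than counted from the separated molecules. Keep basis-set superposition in mind: with a double-zeta basis, partners that sit close use each other's basis functions, so the complex and the saddle point both come out a few kcal/mol too low relative to the separated molecules.

The next question is the level of theory, with the geometries held fixed. Side by side, one set of structures, the saddle point and the minima on both sides as optimised at B3LYP-D3(BJ)/def2-SVP, gives a barrier in electronic energy above the separated molecules in the gas phase of 11.8 kcal/mol at B3LYP-D3(BJ)/def2-SVP, 10.1 kcal/mol at B3LYP-D3(BJ)/6-31G(d), 20.9 kcal/mol at M06-2X/def2-TZVP, 20.2 kcal/mol at ωB97X-D/def2-TZVP and 18.7 kcal/mol at ωB97M-V/def2-TZVP. Three of these entries can also be read as a shift from the level of the geometries. Going from B3LYP-D3(BJ)/def2-SVP to B3LYP-D3(BJ)/6-31G(d)//B3LYP-D3(BJ)/def2-SVP, in electronic energy in the gas phase, lowers the barrier, counted from the separated molecules, by 1.7 kcal/mol. In the same way, going from B3LYP-D3(BJ)/def2-SVP to M06-2X/def2-TZVP//B3LYP-D3(BJ)/def2-SVP, in electronic energy in the gas phase, raises the barrier, counted from the separated molecules, by 9.1 kcal/mol. Likewise, going from B3LYP-D3(BJ)/def2-SVP to ωB97X-D/def2-TZVP//B3LYP-D3(BJ)/def2-SVP, in electronic energy in the gas phase, raises the barrier, counted from the separated molecules, by 8.4 kcal/mol.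

That leaves where the step leads. The step has a -19.2 kcal/mol reaction energy in electronic energy between the separate, relaxed molecules of the two sides at ωB97M-V/def2-TZVP//B3LYP-D3(BJ)/def2-SVP in the gas phase. The blind forecast of -30.0 kcal/mol for the reaction energy in electronic energy between the separate, relaxed molecules of the two sides at ωB97M-V/def2-TZVP//B3LYP-D3(BJ)/def2-SVP in the gas phase turned out 10.8 kcal/mol too low. The path has a -13.9 kcal/mol reaction energy in electronic energy between the minima at the two ends of the path at ωB97M-V/def2-TZVP//B3LYP-D3(BJ)/def2-SVP in the gas phase. The same path carries a -8.3 kcal/mol reaction energy in electronic energy between the minima at the two ends of the path at B3LYP-D3(BJ)/def2-SVP in the gas phase.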